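In `CC[C:9]([CH:4]=[CH2:2])=[CH2:8].FC(F)[CH:5]=[O:6]>>CC[C:9]1=[CH:4][CH2:2][O:6][C@H:5](C(F)F)[CH2:8]1`, an ethyl group sits on C9, which is bonded to the methylene end C8 and to C4, while the other methylene end C2 is bonded to C4. The aldehyde carbon C5 carries a difluoromethyl group and a hydrogen, and its double bond runs to O6.

As drawn, from left to right, this step is a hetero-Diels-Alder reaction of a diene with a heterodienophile.

Two bonds form, C8-C5 and C2-O6, and they close a six-membered ring that holds O6. The C5-O6 bond drops to a single bond, C8-C9 and C4-C2 each drop to a single bond, and C9-C4 rises to a double bond. At the transition state the reacting atoms form a ring of six atoms, in the exo arrangement with respect to the difluoromethyl group.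

From the structures one would expect the difluoromethyl group to lower the energy of the carbonyl's empty orbital and so make the aldehyde a good partner. The forecaster reasoned that a strong carbon-oxygen double bond would still hold a carbonyl partner back against a neutral diene. The forecaster argued that trading two pi bonds for two new single bonds and a ring should be strongly exothermic. It expected the ethyl group to add stability to the alkene of the product. It thought that electronic energy would carry no thermal penalty.

Unless the sentence names something else, read every energy as electronic energy at ωB97M-V/def2-TZVP on geometries from B3LYP-D3(BJ)/def2-SVP in the gas phase and every barrier as measured from the separated molecules. The saddle point presents a barrier that comes to 18.4 kcal/mol in electronic energy above the separated molecules at ωB97M-V/def2-TZVP//B3LYP-D3(BJ)/def2-SVP in the gas phase. On the height of this saddle point, the blind forecast of 21.0 kcal/mol for the barrier in electronic energy above the separated molecules at ωB97M-V/def2-TZVP//B3LYP-D3(BJ)/def2-SVP in the gas phase came out 2.6 kcal/mol too high.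

Vibrations enter next, and the zero-point correction leaves the step with a barrier that comes to 20.2 kcal/mol in electronic energy with zero-point energy above the separated molecules at ωB97M-V/def2-TZVP//B3LYP-D3(BJ)/def2-SVP in the gas phase. Thermal terms bring in the enthalpy, and here the step has a barrier that comes to 19.4 kcal/mol in enthalpy above the separated molecules at ωB97M-V/def2-TZVP//B3LYP-D3(BJ)/def2-SVP in the gas phase. Free energy is the next kind, and its harmonic form gives a barrier that comes to 33.0 kcal/mol in free energy (harmonic, 1 atm) above the separated molecules at ωB97M-V/def2-TZVP//B3LYP-D3(BJ)/def2-SVP in the gas phase. With the low modes treated after Grimme, the same saddle point shows a barrier that comes to 33.9 kcal/mol in free energy (low modes after Grimme, 1 atm) above the separated molecules at ωB97M-V/def2-TZVP//B3LYP-D3(BJ)/def2-SVP in the gas phase.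

A standard state for the free energy of dissolved species fixes each species at unit concentration, in place of unit pressure. Under that convention the harmonic treatment yields a barrier that comes to 31.1 kcal/mol in free energy (harmonic, 1 M) above the separated molecules at ωB97M-V/def2-TZVP//B3LYP-D3(BJ)/def2-SVP in the gas phase. The Grimme treatment under the same convention delivers a barrier that comes to 32.0 kcal/mol in free energy (low modes after Grimme, 1 M) above the separated molecules at ωB97M-V/def2-TZVP//B3LYP-D3(BJ)/def2-SVP in the gas phase.

Where the step leads is the last question. The path ends with a reaction energy of -30.6 kcal/mol in electronic energy between the minima at the two ends of the path at ωB97M-V/def2-TZVP//B3LYP-D3(BJ)/def2-SVP in the gas phase. The geometry method assigns a reaction energy of -28.8 kcal/mol in electronic energy between the minima at the two ends of the path at B3LYP-D3(BJ)/def2-SVP in the gas phase. The overall change carries a reaction energy of -34.8 kcal/mol in electronic energy between the separate, relaxed molecules of the two sides at ωB97M-V/def2-TZVP//B3LYP-D3(BJ)/def2-SVP in the gas phase. The blind forecast of -29.0 kcal/mol for the reaction energy in electronic energy between the separate, relaxed molecules of the two sides at ωB97M-V/def2-TZVP//B3LYP-D3(BJ)/def2-SVP in the gas phase came out 5.8 kcal/mol too high.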